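`N#C[C:8]([CH:7]=[CH2:5])=[CH2:1].CO/[CH:4]=[CH:2]/C#N`

Six atoms make up the ring in which the bonds change: C1, C8, C7 and C5 from one molecule, C4 and C2 from the other. When I read a ring-forming step like this one, I start by sorting out who brings what. The four-carbon part comes from the diene `N#C[C:8]([CH:7]=[CH2:5])=[CH2:1]`. Its two ends, C1 and C5, are plain methylene ends. Of its two inner carbons, C8 carries a cyano group and C7 carries a hydrogen. The other two ring atoms come from the alkene `CO/[CH:4]=[CH:2]/C#N`. C4 carries a methoxy group and C2 carries a cyano group, each with one hydrogen, and the two groups are drawn trans across the double bond.

Two bonds form in this step. C5-C4 forms, joining a methylene end of the diene to the carbon with the methoxy group, and C1-C2 forms, joining the other methylene end to the carbon with the cyano group. In the same step, C4-C2 drops to a single bond, and so do C8-C1 and C5-C7, while C7-C8 rises to a double bond. No bond breaks outright.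

The product is the cyclohexene `CO[C@@H:4]1[CH2:5][CH:7]=[C:8](C#N)[CH2:1][C@H:2]1C#N`, a ring of six carbons with its one double bond between C7 and C8. The cyano group from the diene stays on C8, now a ring alkene carbon, and C7 keeps its hydrogen. C1 and C5 are now ring methylene carbons. The methoxy group stays on C4 and the second cyano group stays on C2, and these two carbons are neighbours and drawn stereocentres. C1 stands between the two carbons that bear cyano groups, and C4 lies three bonds from C8 either way round the ring.

As drawn, this reaction is a Diels-Alder reaction; a card of that class is counted over 50 such reactions that we have computed ourselves, each with a path that joins its two ends; all of them are computed here along the path that puts the dienophile's carbonyl, cyano or nitro group exo (away from the diene's inner carbons) and places the carbon that bears it 1,3 to the diene's substituted carbon on the new ring, and pair a 2-substituted open-chain diene with an (E)-1,2-disubstituted alkene. The level is ωB97M-V/def2-TZVP//B3LYP-D3(BJ)/def2-SVP in the gas phase, the energies are electronic, and a barrier counts from the separated molecules. Eight of ten barriers of the card lie between 16.4 kcal/mol and 24.2 kcal/mol; the median is 19.4 kcal/mol. How far such an estimate carries, the members show: left out in turn and given the median of the others, they are missed by 2.6 kcal/mol on the mean; for 54% of them the estimate lies within two kcal/mol. Left out in its turn, this reaction is given 19.3 kcal/mol. Computed for this reaction itself, the barrier is 24.2 kcal/mol. Against the card's middle eight tenths this barrier lies at the span's upper edge. The estimate missed by 4.9 kcal/mol, too low; that is larger than the card's mean error of 2.6 kcal/mol. At the saddle point, for C5-C4 the card's middle eight tenths run from 2.07 Å to 2.18 Å, the card's estimate is 2.13 Å, the calculated length 2.25 Å; for C1-C2 the card's middle eight tenths run from 2.26 Å to 2.47 Å, the card's estimate is 2.38 Å, the calculated length 2.16 Å. As judged by how far its bonds have changed, the saddle point is early.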